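The question is how high the barrier of the step `C[C@@H]1O[C@H](C)[O:1][CH2:5]1>>C[C@@H]1O[C@H](C)[O+:1]=[C-:5]1.[H][H]` stands, and where the step lies in its class. At the reacting carbon C5 sit two hydrogens, H5a and H5b, the ring oxygen O1, and a ring carbon that bears a methyl group, one hydrogen and the other ring oxygen. O1 links C5 to the acetal carbon, which bears a methyl group and one hydrogen and is joined through that other ring oxygen to the methyl-bearing neighbour of C5. The reactant `C[C@@H]1[O:1][CH2:5][C@H](C)O1` is thus a saturated five-membered ring of three carbons and two oxygens, with C5 as its one methylene group. By its class are meant the steps of two public data sets, computed anew, that share its pattern of bonds formed, broken and changed in order between the same elements. In this step both hydrogens leave the same carbon and depart as one molecule, `[H][H]`. C5-H5b breaks, C5-H5a breaks, and H5b-H5a forms in the same step. C5-O1 rises to a double bond. The two methyl-bearing ring carbons are stereocentres as drawn, and both stand outside the bond changes, as do the methyl groups and the other ring oxygen. The reactant carries no formal charge. At the saddle point the reacting atoms C5, H5a and H5b form a three-membered ring, and C5-O1 lies outside that ring. The product `C[C@H]1[C-:5]=[O+:1][C@@H](C)O1` keeps the five-membered ring. New in it is the double bond between C5 and O1, with a formal negative charge on C5, which now bears just O1 and its ring carbon neighbour, and a formal positive charge on O1. Gas phase, electronic energies, barriers from the minimum at the reactant end of the path; the geometries come from B3LYP-D3(BJ)/def2-SVP. This step's barrier reads 84.9 kcal/mol at B3LYP/def2-SVP and 83.8 kcal/mol at B3LYP-D3(BJ)/def2-SVP, a move by -1.1 kcal/mol. That move has a median of -0.7 kcal/mol in its class (75 steps computed alike) and runs from -0.9 kcal/mol to -0.5 kcal/mol in eight of ten: this step lies under the lower end of that span. In eight of ten or more of these steps the class's median, added to the barrier at B3LYP/def2-SVP, gave the barrier at B3LYP-D3(BJ)/def2-SVP to within 0.2 kcal/mol: on a next step of the class computed alike allow for that much. This step's own sum, 84.2 kcal/mol, misses its barrier at B3LYP-D3(BJ)/def2-SVP by 0.4 kcal/mol: more than the allowance; without the median added the miss is 1.1 kcal/mol; this step is one of the 75 steps counted.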